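`CN(C)C(=O)C[CH2:3][c:2]1[n:9][o:4][c:1](=O)[o:7]1`

In the reactant, a methylene carbon, C3, sits on ring atom C2, and a second methylene group joins C3 to the carbonyl carbon of a dimethylamide group: `CN(C)C(=O)C[CH2:3][c:2]1[n:9][o:4][c:1](=O)[o:7]1>>CN(C)C(=O)C[CH2:3][N:9]=[C:2]=[O:7].O=[C:1]=[O:4]`. The step drawn here, read from left to right, is a loss of carbon dioxide from a dioxazolone to an isocyanate (the Lossen type). The ring of the reactant has five atoms, in the sequence C2, N9, O4, C1, O7, and O7 closes back onto C2. C2 thus stands between N9 and O7 and carries the side chain through C3. N9 is bonded to C2 and O4 and bears no substituent outside the ring. C1 stands between the two ring oxygens O4 and O7 and carries an unlabelled carbonyl oxygen outside the ring. The dimethylamide group is separated from C2 by two methylene groups, and none of its bonds changes in this step. Three bonds break: C3-C2, which ties the side chain to the ring, and the two ring bonds N9-O4 and C1-O7. One bond forms: C3-N9. C3 therefore leaves the carbon C2 for the neighbouring nitrogen N9. The two ring bonds that break divide the ring atoms into the pair C1 and O4 and the trio N9, C2 and O7. C2-O7 rises to a double bond, and so does O4-C1. The new chain end is an isocyanate group, with N9 bearing C3 and C2 bearing N9 and O7; C1 leaves with O4 and its carbonyl oxygen as carbon dioxide, and neither product holds a ring. The geometries come from B3LYP-D3(BJ)/def2-SVP; the barriers, electronic energies in the gas phase, count from the reactant at its lowest located minimum. Between B3LYP-D3(BJ)/def2-SVP and ωB97M-V/def2-TZVP this step's barrier moves by +3.2 kcal/mol: from 39.8 kcal/mol to 43.0 kcal/mol. The 132 steps of its class computed alike show +3.4 kcal/mol in the median for that change, eight of ten between +2.7 kcal/mol and +4.7 kcal/mol: this step lies inside that span. The barrier at B3LYP-D3(BJ)/def2-SVP with the class's median added came within 1.3 kcal/mol of the barrier at ωB97M-V/def2-TZVP in eight of ten or more of these steps: allow for as much on a next step of the class. For this step the sum is 43.2 kcal/mol and the barrier at ωB97M-V/def2-TZVP 43.0 kcal/mol: 0.2 kcal/mol apart, within the allowance.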